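`c1ccc([N+:9](=[CH2:1])[O-:4])cc1.C[C:3]([N+](=O)[O-])=[CH2:6]`

Same two starting structures on all four paths; what differs is which alkene carbon ends up on O4, and whether the path runs exo or endo. `c1ccc([N+:9](=[CH2:1])[O-:4])cc1` has the phenyl ring on N9, with the methylene end C1 and the oxygen O4 also bonded to it; N9 carries the plus charge and O4 the minus. `C[C:3]([N+](=O)[O-])=[CH2:6]` has a methyl and a nitro group on C3, and C6 is a bare methylene end, double-bonded to C3.

Joining one: `c1ccc([N+:9](=[CH2:1])[O-:4])cc1.C[C:3]([N+](=O)[O-])=[CH2:6]>>C[C@:3]1([N+](=O)[O-])[O:4][N:9](c2ccccc2)[CH2:1][CH2:6]1`. Here C1-C6 and O4-C3 form: the substituted carbon goes to oxygen. Joining two: `c1ccc([N+:9](=[CH2:1])[O-:4])cc1.C[C:3]([N+](=O)[O-])=[CH2:6]>>C[C@:3]1([N+](=O)[O-])[CH2:1][N:9](c2ccccc2)[O:4][CH2:6]1`. Here C1-C3 and O4-C6 form: the substituted carbon goes to carbon. In both joinings C1-N9 drops to a single bond, C3-C6 drops to a single bond as well, and a five-membered ring closes. That ring holds C1, C3, C6, N9 and O4, with O4 next to C3 in one joining and next to C6 in the other. Each joining comes in an exo and an endo form, giving four paths. The exo oxygen path ends in `C[C@@]1([N+](=O)[O-])CCN(c2ccccc2)O1`, the endo oxygen path in `C[C@]1([N+](=O)[O-])CCN(c2ccccc2)O1`, and both carbon paths in `C[C@@]1([N+](=O)[O-])CON(c2ccccc2)C1`. The products drawn for the oxygen paths are mirror images, but the hand drawn is arbitrary: each path gives both enantiomers.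

Open questions for later me: how far has each new bond come at each transition state? Which of the two new bonds has come further? How high is each barrier from the common zero? Can the four barriers be told apart at all, and what separates the transition states?

By bond order is meant the Wiberg bond order in the IAO basis, at B3LYP-D3(BJ)/def2-SVP.

Take the exo path at oxygen. The forming bonds stand at 2.10 Å for C1-C6 and 2.30 Å for O4-C3 at the transition state of the exo substituted carbon at oxygen path. C1-C6 stands at 41% of its change in bond order, and O4-C3 stands at 21% of its change in bond order. Energies enter here: here the level is ωB97M-V/def2-TZVP//B3LYP-D3(BJ)/def2-SVP in the gas phase, energies are told in electronic energy and a barrier is measured from the separated molecules, save where something else is named. This path has a barrier on the exo substituted carbon at oxygen path of 4.3 kcal/mol in electronic energy above the separated molecules at ωB97M-V/def2-TZVP//B3LYP-D3(BJ)/def2-SVP in the gas phase.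

Same questions for the exo path at carbon. Computed distances are 2.29 Å for C1-C3 and 1.97 Å for O4-C6 at the transition state of the exo substituted carbon at carbon path. C1-C3 stands at 31% of its change in bond order, and O4-C6 stands at 42% of its change in bond order. This path comes to a barrier on the exo substituted carbon at carbon path of 5.2 kcal/mol in electronic energy above the separated molecules at ωB97M-V/def2-TZVP//B3LYP-D3(BJ)/def2-SVP in the gas phase.

Switch to endo with the same joining, C1-C3 and O4-C6 again. The optimised structure shows 2.27 Å for C1-C3 and 1.98 Å for O4-C6 at the transition state of the endo substituted carbon at carbon path. C1-C3 stands at 31% of its change in bond order, and O4-C6 stands at 42% of its change in bond order. This path has a barrier on the endo substituted carbon at carbon path of 4.8 kcal/mol in electronic energy above the separated molecules at ωB97M-V/def2-TZVP//B3LYP-D3(BJ)/def2-SVP in the gas phase.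

Then the endo path at oxygen, with C1-C6 and O4-C3 forming. The distances here are 2.10 Å for C1-C6 and 2.29 Å for O4-C3 at the transition state of the endo substituted carbon at oxygen path. C1-C6 stands at 43% of its change in bond order, and O4-C3 stands at 21% of its change in bond order. This path shows a barrier on the endo substituted carbon at oxygen path of 4.0 kcal/mol in electronic energy above the separated molecules at ωB97M-V/def2-TZVP//B3LYP-D3(BJ)/def2-SVP in the gas phase.

Can the two oxygen paths be told apart? The barrier in electronic energy above the separated molecules at ωB97M-V/def2-TZVP//B3LYP-D3(BJ)/def2-SVP in the gas phase of the exo substituted carbon at oxygen path and that of the endo substituted carbon at oxygen path lie 0.3 kcal/mol apart, which counts as about the same. The endo substituted carbon at oxygen path and the exo substituted carbon at oxygen path lie too close to name a winner. How wide is the whole field? The four barriers span a range of 1.2 kcal/mol between the lowest and the highest value of the barrier in electronic energy above the separated molecules at ωB97M-V/def2-TZVP//B3LYP-D3(BJ)/def2-SVP in the gas phase in the series. Now the pairs across the two joinings. The barrier in electronic energy above the separated molecules at ωB97M-V/def2-TZVP//B3LYP-D3(BJ)/def2-SVP in the gas phase on the endo substituted carbon at oxygen path, 4.0 kcal/mol, is lower than that on the exo substituted carbon at carbon path, 5.2 kcal/mol. For the exo oxygen path and the endo carbon path, the barrier in electronic energy above the separated molecules at ωB97M-V/def2-TZVP//B3LYP-D3(BJ)/def2-SVP in the gas phase on the exo substituted carbon at oxygen path, 4.3 kcal/mol, and that on the endo substituted carbon at carbon path, 4.8 kcal/mol, are about the same. For the exo carbon path and the exo oxygen path, the barrier in electronic energy above the separated molecules at ωB97M-V/def2-TZVP//B3LYP-D3(BJ)/def2-SVP in the gas phase on the exo substituted carbon at carbon path, 5.2 kcal/mol, and that on the exo substituted carbon at oxygen path, 4.3 kcal/mol, are about the same.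

Next, the transition states themselves. Where on the path do they sit? The transition state is early in all four paths. Which new bond has come further on the oxygen paths? At the transition state of the exo substituted carbon at oxygen path, C1-C6 is further along than O4-C3, and at the transition state of the endo substituted carbon at oxygen path, O4-C3 is less advanced than C1-C6.

What about the product sides of the two joinings? In rising order of the reaction energy in electronic energy between the separate, relaxed molecules of the two sides at ωB97M-V/def2-TZVP//B3LYP-D3(BJ)/def2-SVP in the gas phase: the endo substituted carbon at oxygen path, -42.6 kcal/mol, and the exo substituted carbon at oxygen path, -42.6 kcal/mol, about the same; the endo substituted carbon at carbon path, -38.4 kcal/mol, and the exo substituted carbon at carbon path, -38.4 kcal/mol, about the same.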